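What could the forecaster see, and what could it not? It could see two structures, the bonds that change, the level and the medium; it could see no number of the calculation. The step as drawn is `COC[N:3]=[N+:7]=[N-:6].C[C:9]#[C:5]c1ncco1>>COC[n:3]1[n:7][n:6][c:5](-c2ncco2)[c:9]1C`. As drawn, from left to right, this step is a 1,3-dipolar cycloaddition of an azide to an alkyne. Partner A is `COC[N:3]=[N+:7]=[N-:6]`, which bears N3, N6 and N7, and partner B is `C[C:9]#[C:5]c1ncco1`, which bears C5 and C9.

What do the structures themselves say? N3 carries the methoxymethyl group, N6 is the terminal nitrogen, and N7 stands between them. C5 carries the oxazolyl ring and C9 carries the methyl group. Two bonds form, N3-C9 and N6-C5, and the product holds a five-membered ring made of N3, N7, N6, C5 and C9. The drawing leaves three things open: how long those bonds are at the saddle point, where that point lies on the path, and how high it stands.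

The forecaster mistook N6 for the more nucleophilic end, which in an azide is the substituted nitrogen, here N3. It reasoned, probably wrongly, that conjugation with the oxazolyl ring would make C5 the more electrophilic carbon, a role that more likely falls to the far carbon, C9. The forecaster concluded that the pairing it had assumed would let bonding between N6 and C5 run ahead of bonding between N3 and C9. It expected a shorter N6-C5 distance and a longer N3-C9 distance at the transition state. The forecaster thought the methoxymethyl group on N3 would further slow closure of N3-C9. For the climb, the forecaster reasoned that two substituted alkyne carbons would raise the cost of distortion. It thought the oxazolyl ring would help somewhat, and it expected a thermally slow step. Both forming bonds should still be long at the saddle point and the partners should be only partly bent, so the forecaster inferred that the transition state would be central.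

What has to be known to test any of this? The distances come first. How long is the bond growing from the substituted nitrogen to the methyl-bearing carbon? The optimised structure has N3-C9 measuring 2.20 Å at the transition state. The forecast of 2.30 Å for N3-C9 came out 0.10 Å too long, which counts as a hit. And the contact between the terminal nitrogen and the carbon that carries the oxazolyl ring? The same structure has N6-C5 measuring 2.23 Å. The forecast of 2.17 Å for N6-C5 came out 0.06 Å too short, which counts as a hit. How long must these bonds become for the ring to be finished? The path closes on N3-C9 measuring 1.37 Å at the product end of the path and N6-C5 measuring 1.37 Å.

What does a distance say about bonding? For that a bond order is needed, and a definition of it: charges are IAO charges and bond orders are Wiberg bond orders in the IAO basis, at B3LYP-D3(BJ)/def2-SVP. The saddle point has N3-C9 with a bond order of 0.27 at the transition state and N6-C5 with a bond order of 0.27. The bonds of the azide and the alkyne stand beside them, with N3-N7 with a bond order of 1.43, N7-N6 with a bond order of 2.17 and C9-C5 with a bond order of 2.39. Has charge moved between the partners by this point? Partner A has given up 0.03 e of charge at the transition state, and partner B has taken up 0.03 e of charge at the transition state. How does the path itself run? The path runs in one stage, and along the path N6-C5 and N3-C9 change together. At the transition state, N3-C9 and N6-C5 are about equally far along. Where, then, does the saddle point lie? The two forming bonds have made 21% of their change in bond order on average at the transition state. The blind forecast that the transition state would be central does not hold: the saddle point is early.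

That leaves the energy, and a convention has to be fixed before any figure means anything: barriers are counted from the complex of the two partners; unless something else is named they are given in electronic energy, in the gas phase, at ωB97X-D/def2-TZVP//B3LYP-D3(BJ)/def2-SVP. What lies between the two ends of the path? The calculation assigns the step a reaction energy of -69.6 kcal/mol in electronic energy between the minima at the two ends of the path at ωB97X-D/def2-TZVP//B3LYP-D3(BJ)/def2-SVP in the gas phase. Does a surrounding continuum move the barrier? Going from the gas phase to the SMD (solvation model based on density) continuum model of acetonitrile at B3LYP-D3(BJ)/def2-SVP, in electronic energy, moves the barrier, counted from the complex of the two partners, by 0.6 kcal/mol, which counts as about the same. The other medium tried gives a like answer: going from the gas phase to the SMD (solvation model based on density) continuum model of toluene at B3LYP-D3(BJ)/def2-SVP, in electronic energy, moves the barrier, counted from the complex of the two partners, by 0.4 kcal/mol, which counts as about the same. And how high is the climb itself, and how much does the figure depend on functional and basis set? On the geometries optimised at B3LYP-D3(BJ)/def2-SVP, the saddle point's and those of the minima on both sides, the barrier in electronic energy above the complex of the two partners in the gas phase comes to 21.1 kcal/mol at B3LYP-D3(BJ)/def2-SVP, 21.8 kcal/mol at B3LYP/6-31G(d), 23.1 kcal/mol at B3LYP-D3(BJ)/def2-TZVP, 23.7 kcal/mol at ωB97X-D/def2-SVP and 26.1 kcal/mol at ωB97X-D/def2-TZVP. The blind forecast of 27.5 kcal/mol for the barrier in electronic energy above the complex of the two partners at ωB97X-D/def2-TZVP//B3LYP-D3(BJ)/def2-SVP in the gas phase came out 1.4 kcal/mol too high, which counts as a hit.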